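What is the barrier of the step `CC(C)C[C:9]1=[C:4](Cl)[CH2:3][N:8]=[N:5][CH2:2]1>>CC(C)C[C:9]([C:4](Cl)=[CH2:3])=[CH2:2].[N:8]#[N:5]`, and how far does that number move between levels of theory?

C3-N8 and C2-N5 are the two bonds that break. C3-C4 rises to a double bond and C9-C2 rises to a double bond, while C4-C9 drops to a single bond. N5-N8, a double bond in the ring, is the triple bond of dinitrogen in `N#N`. All of these changes belong to the same step.

The reactant `CC(C)C[C:9]1=[C:4](Cl)[CH2:3][N:8]=[N:5][CH2:2]1` is a ring of six atoms. Reading round it from C2, the atoms run N5, N8, C3, C4, C9 and back to C2. C2 and C3 are methylene carbons, each bonded to one nitrogen. C4 carries the chlorine and C9 the isobutyl group, and neither substituent bond is among the bonds that change. With the nitrogens gone, C2 and C3 are the methylene ends of the diene `[CH2:3]=[C:4](Cl)[C:9](=[CH2:2])CC(C)C`, and C4 and C9 are its inner carbons.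

The step drawn here, read from left to right, is a retro-Diels-Alder loss of dinitrogen from a 3,6-dihydropyridazine to a diene.

The question now turns to energy. How high is the saddle point between the ring and the two products? What does each level of theory give on the same geometries?

Barriers are counted from the reactant at its lowest located minimum; unless something else is named they are given in electronic energy, in the gas phase, at ωB97M-V/def2-TZVP//B3LYP-D3(BJ)/def2-SVP. For the loss of dinitrogen from this ring, the calculation gives a barrier of 14.2 kcal/mol in electronic energy above the reactant at its lowest located minimum at ωB97M-V/def2-TZVP//B3LYP-D3(BJ)/def2-SVP in the gas phase.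

The same saddle point and the same minima can be taken through the other levels. On the geometries optimised at B3LYP-D3(BJ)/def2-SVP, the saddle point's and those of the minima on both sides, the barrier in electronic energy above the reactant at its lowest located minimum in the gas phase comes to 11.6 kcal/mol at B3LYP-D3(BJ)/def2-SVP, 14.1 kcal/mol at M06-2X/6-31G(d), 15.7 kcal/mol at PBE0-D3(BJ)/def2-SVP, 17.4 kcal/mol at ωB97X-D/def2-SVP and 14.2 kcal/mol at ωB97M-V/def2-TZVP.

Each of these can also be set against the level used for the geometries. In the first case, going from B3LYP-D3(BJ)/def2-SVP to M06-2X/6-31G(d)//B3LYP-D3(BJ)/def2-SVP, in electronic energy in the gas phase, raises the barrier, counted from the reactant at its lowest located minimum, by 2.4 kcal/mol. In the second case, going from B3LYP-D3(BJ)/def2-SVP to PBE0-D3(BJ)/def2-SVP//B3LYP-D3(BJ)/def2-SVP, in electronic energy in the gas phase, raises the barrier, counted from the reactant at its lowest located minimum, by 4.0 kcal/mol. In the third case, going from B3LYP-D3(BJ)/def2-SVP to ωB97X-D/def2-SVP//B3LYP-D3(BJ)/def2-SVP, in electronic energy in the gas phase, raises the barrier, counted from the reactant at its lowest located minimum, by 5.8 kcal/mol.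

Where does the step lead? It ends at the diene and dinitrogen, and two figures describe that end of the path.

The path shows a -31.4 kcal/mol reaction energy in electronic energy between the minima at the two ends of the path at B3LYP-D3(BJ)/def2-SVP in the gas phase.

The step has a -36.6 kcal/mol reaction energy in electronic energy between the minima at the two ends of the path at ωB97M-V/def2-TZVP//B3LYP-D3(BJ)/def2-SVP in the gas phase.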